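Right, I start from the structures: `CC[C:9][O:5]C.C[SiH:1](C)C>>CC[C@@H:9]([O:5]C)[Si:1](C)(C)C`. On the left, C9 carries an ethyl group and the oxygen O5, and O5 carries a methyl group. Those two are all the neighbours of C9 as drawn. On the silicon partner, Si1 carries three methyl groups and the hydrogen H1. In the product, C9 holds four substituents: the ethyl group, O5, Si1 and the former H1. Now I write down the drawn bond changes. C9-Si1 forms. C9-H1 forms. Si1-H1 breaks. That makes two new bonds and one lost, and H1 ends up on C9 while Si1 ends up on C9 as well. The step drawn here, read from left to right, is an insertion of a singlet carbene into the Si-H bond of a hydrosilane.

Next I pin down where the geometries come from. The saddle point and the minima on both sides were optimised at B3LYP-D3(BJ)/def2-SVP. Every other level here is a single point on those geometries. I put two questions to each level. How high is the saddle point above the complex? What energy separates the two ends of the path? Barriers are counted from the complex of the two partners; unless something else is named they are given in electronic energy, in the gas phase, at B3LYP-D3(BJ)/def2-SVP.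

I take the geometry's own level to begin with. The calculation finds a 5.3 kcal/mol barrier in electronic energy above the complex of the two partners at B3LYP-D3(BJ)/def2-SVP in the gas phase. Beside it I note a reaction energy of -68.5 kcal/mol in electronic energy between the minima at the two ends of the path at B3LYP-D3(BJ)/def2-SVP in the gas phase.

Next on my list is B3LYP/def2-SVP. What barrier comes out there? This single point gives a 7.1 kcal/mol barrier in electronic energy above the complex of the two partners at B3LYP/def2-SVP//B3LYP-D3(BJ)/def2-SVP in the gas phase. For the two ends I note a reaction energy of -65.6 kcal/mol in electronic energy between the minima at the two ends of the path at B3LYP/def2-SVP//B3LYP-D3(BJ)/def2-SVP in the gas phase. How far does that barrier sit from the geometry's own level? Set against B3LYP-D3(BJ)/def2-SVP, B3LYP/def2-SVP//B3LYP-D3(BJ)/def2-SVP raises the barrier, counted from the complex of the two partners, by 1.8 kcal/mol, both in electronic energy in the gas phase.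

That leaves ωB97M-V/def2-TZVP, with another functional and another basis set by name. I put the same two questions again. Its single point yields a 5.1 kcal/mol barrier in electronic energy above the complex of the two partners at ωB97M-V/def2-TZVP//B3LYP-D3(BJ)/def2-SVP in the gas phase. For the two ends I write a reaction energy of -67.2 kcal/mol in electronic energy between the minima at the two ends of the path at ωB97M-V/def2-TZVP//B3LYP-D3(BJ)/def2-SVP in the gas phase. And the shift for this level? Set against B3LYP-D3(BJ)/def2-SVP, ωB97M-V/def2-TZVP//B3LYP-D3(BJ)/def2-SVP moves the barrier, counted from the complex of the two partners, by 0.2 kcal/mol, which counts as about the same, both in electronic energy in the gas phase.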